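`C/[N+:2]([O-:6])=[CH:4]/c1ccc(Cl)cc1.N#C[C:1]#[C:8]C#N`

The ring in which the bonds change has five atoms, C4, N2, O6, C8 and C1, and they carry their labels in the reaction as drawn: `C/[N+:2]([O-:6])=[CH:4]/c1ccc(Cl)cc1.N#C[C:1]#[C:8]C#N>>C[N:2]1[O:6][C:8](C#N)=[C:1](C#N)[C@H:4]1c1ccc(Cl)cc1`. As drawn, from left to right, this step is a 1,3-dipolar cycloaddition of a nitrone to an alkyne. On the left, N2 carries O6 and is joined to C4 by a double bond, while C1 and C8 are the two inner carbons of the alkyne, each bearing a cyano group. The new bonds are C4-C1 and O6-C8. C4-N2 drops to a single bond. C1-C8 is drawn triple on the left and double on the right. How high is the saddle point of this step, and how many numbers can answer that for one and the same structure?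

Unless something else is named, an energy here is an electronic energy at ωB97M-V/def2-TZVP on geometries from B3LYP-D3(BJ)/def2-SVP in the gas phase, and a barrier is counted from the separated molecules. On that convention the step faces a barrier of 5.6 kcal/mol in electronic energy above the separated molecules at ωB97M-V/def2-TZVP//B3LYP-D3(BJ)/def2-SVP in the gas phase.

Does the figure stay put once vibrations enter? Zero-point energy comes in as the first term, and the step then has a barrier of 6.1 kcal/mol in electronic energy with zero-point energy above the separated molecules at ωB97M-V/def2-TZVP//B3LYP-D3(BJ)/def2-SVP in the gas phase. Going from electronic energy to electronic energy with zero-point energy at B3LYP-D3(BJ)/def2-SVP in the gas phase moves the barrier, counted from the separated molecules, by 0.5 kcal/mol, which counts as about the same.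

What of heat? The enthalpy of activation is the difference in enthalpy between the saddle point and the starting molecules, the quantity that carries the thermal energy of motion at constant pressure. Here the step has a barrier of 5.7 kcal/mol in enthalpy above the separated molecules at ωB97M-V/def2-TZVP//B3LYP-D3(BJ)/def2-SVP in the gas phase.

And with free energy? The step now faces a barrier of 17.1 kcal/mol in free energy (harmonic, 1 atm) above the separated molecules at ωB97M-V/def2-TZVP//B3LYP-D3(BJ)/def2-SVP in the gas phase. Going from electronic energy to free energy (harmonic, 1 atm) at B3LYP-D3(BJ)/def2-SVP in the gas phase raises the barrier, counted from the separated molecules, by 11.5 kcal/mol.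

Two choices inside free energy remain open. With the low modes handled after Grimme, the calculation arrives at a barrier of 18.1 kcal/mol in free energy (low modes after Grimme, 1 atm) above the separated molecules at ωB97M-V/def2-TZVP//B3LYP-D3(BJ)/def2-SVP in the gas phase. The standard state is the other choice, and the molar one comes to a barrier of 15.2 kcal/mol in free energy (harmonic, 1 M) above the separated molecules at ωB97M-V/def2-TZVP//B3LYP-D3(BJ)/def2-SVP in the gas phase and to a barrier of 16.2 kcal/mol in free energy (low modes after Grimme, 1 M) above the separated molecules at ωB97M-V/def2-TZVP//B3LYP-D3(BJ)/def2-SVP in the gas phase.

From where is the barrier counted? So far the zero has been the separated molecules. The two partners also form a complex, a minimum at the reactant end of the path, and that minimum is a second zero. From that complex the step has a barrier of 13.1 kcal/mol in electronic energy above the complex of the two partners at ωB97M-V/def2-TZVP//B3LYP-D3(BJ)/def2-SVP in the gas phase. In free energy the same saddle point stands at a barrier of 15.0 kcal/mol in free energy (harmonic, 1 atm) above the complex of the two partners at ωB97M-V/def2-TZVP//B3LYP-D3(BJ)/def2-SVP in the gas phase. Counted from the complex of the two partners the barrier in electronic energy at B3LYP-D3(BJ)/def2-SVP in the gas phase is 9.7 kcal/mol higher than counted from the separated molecules. Keep basis-set superposition in mind: with a double-zeta basis, partners that sit close use each other's basis functions, so the complex and the saddle point both come out a few kcal/mol too low relative to the separated molecules.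

Where does the step lead?

The path has a reaction energy of -31.8 kcal/mol in electronic energy between the minima at the two ends of the path at B3LYP-D3(BJ)/def2-SVP in the gas phase.

The step has a reaction energy of -41.9 kcal/mol in electronic energy between the minima at the two ends of the path at ωB97M-V/def2-TZVP//B3LYP-D3(BJ)/def2-SVP in the gas phase.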